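Bonds to make in `O=C(C(F)(F)F)[C:8]([CH:4]=[C:1]=[O:2])=[O:7].C[C:5](C(F)(F)F)=[O:3]>>C[C@@:5]1(C(F)(F)F)[O:7][C:8](C(=O)C(F)(F)F)=[CH:4][C:1](=[O:2])[O:3]1`: O7-C5 and C1-O3. As drawn, from left to right, this step is a [4+2] cycloaddition of an alpha-oxoketene with a carbonyl compound to a 1,3-dioxin-4-one.

The ketene partner is `[O:2]=[C:1]=[CH:4][C:8](=[O:7])C(=O)C(F)(F)F`. Its ketene unit runs from O2 through C1 to C4, with C1 doubly bonded to both of those neighbours. C4 carries one hydrogen and is singly bonded to C8, a ketone carbon with O7 on it. The remaining substituent on C8 is a trifluoroacetyl group, a second carbonyl ending in a trifluoromethyl group, and none of its bonds is among those that change. The stretch O7, C8, C4, C1 is the four-atom unit of the cycloaddition.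

The two-atom unit is the C5-O3 carbonyl of `C[C:5](=[O:3])C(F)(F)F`, a ketone whose C5 carries a methyl group and a trifluoromethyl group.

The ends pair up crosswise: the oxygen end of the four-atom unit, O7, bonds to the carbon of the carbonyl, C5, and the carbon end, C1, bonds to the carbonyl oxygen, O3. Inside the four-atom unit, C8-C4 rises to a double bond, O7-C8 drops to a single bond and C4-C1 drops to a single bond. In the trifluoromethyl ketone, C5-O3 drops to a single bond. No atom leaves.

New in `C[C@:5]1(C(F)(F)F)[O:3][C:1](=[O:2])[CH:4]=[C:8](C(=O)C(F)(F)F)[O:7]1` is a six-membered ring of C5, O7, C8, C4, C1 and O3. C5 is now a stereocentre bearing the two ring oxygens O7 and O3 beside its methyl and trifluoromethyl groups. C8 bears O7 and the trifluoroacetyl group, and C1 is a carbonyl carbon between C4 and O3 with O2 on it.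

On geometries from B3LYP-D3(BJ)/def2-SVP throughout: electronic energies in the gas phase, with barriers from the complex of the two partners. From the separated molecules this step's barrier at B3LYP/def2-SVP reads 5.4 kcal/mol; they first bind to a complex 3.4 kcal/mol below them, and from that complex the barriers here are counted. The depth of the complex is no sharp number here: in a double-zeta basis close partners borrow each other's basis functions, and that lowers both the complex and the transition state by a few kcal/mol against the separated molecules. At B3LYP/def2-SVP this step's barrier is 8.8 kcal/mol, at B3LYP-D3(BJ)/def2-SVP 7.8 kcal/mol: a move by -1.0 kcal/mol. That move has a median of -0.7 kcal/mol in its class (248 steps computed alike) and runs from -1.7 kcal/mol to +1.4 kcal/mol in eight of ten: this step lies inside that span. What to allow for on a next step of this class computed alike: 2.1 kcal/mol around the barrier at B3LYP/def2-SVP with the class's median added, as in eight of ten or more of these steps. For this step the sum is 8.1 kcal/mol and the barrier at B3LYP-D3(BJ)/def2-SVP 7.8 kcal/mol: 0.3 kcal/mol apart, within the allowance; with nothing added the two barriers lie 1.0 kcal/mol apart; this step is one of the 248 steps counted.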